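The reactant `[H]/[N:7]=[C:6](\C)C[CH2:9][OH:5]` carries two functional groups at the ends of a short chain. C6 bears a methyl group, is doubly bonded to N7, and is joined through one methylene group to C9. C9 carries the hydrogen H9 and the hydroxyl oxygen O5, which holds H5. The product `C[CH:6](C[CH:9]=[O:5])[NH2:7]` has an aldehyde group at C9 and an amino group on a saturated C6. Two hydrogens must therefore move. O5-H5 breaks and N7-H5 forms, which carries H5 from oxygen to nitrogen. C9-H9 breaks and C6-H9 forms, which carries H9 from one carbon to the other. C9-O5 rises to a double bond, and C6-N7 drops to a single bond. The reacting atoms form a ring of six atoms at the transition state.

What would one expect from the structures alone? The forecaster reasoned that the passage of H5 from oxygen to nitrogen should be geometrically comfortable. It reasoned that the passage of H9 would be the hard part, since only one methylene group separates the two carbons. The forecaster concluded that the geometry required for this transfer should push the barrier above that of an ordinary hydride shift. On the sequence, the forecaster argued that the lighter and more polar event should come first. Oxygen was expected to take on alkoxide character as H5 departs, and the neighbouring bond to H9 should then give up its hydrogen more willingly. The protonated nitrogen was expected to make C6 more electrophilic. The forecaster inferred that the path would pass one saddle point yet would behave as two stages, a proton transfer and then a hydride transfer. The forecaster judged the reaction to be roughly thermoneutral, so the transition state should sit in the middle of the path.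

Two conventions are needed to follow the path itself. For the energies, what follows is electronic energy at B3LYP-D3(BJ)/def2-SVP in the gas phase wherever nothing else is named, with each barrier counted from the minimum at the reactant end of the path. For the bonds, the bond orders are of Wiberg's kind, in the IAO basis and the charges are IAO charges.

The place to look at the reactant end is the gap between H5 and N7, set against the gap between H9 and C6: at 3% of the stretch of the path in which the bonds change the electronic energy at B3LYP-D3(BJ)/def2-SVP in the gas phase is 9.8 kcal/mol above the minimum at the reactant end of the path, with C6-H9 at 2.39 Å (bond order 0.00), N7-H5 at 1.61 Å (0.18), C9-H9 at 1.12 Å (0.93), O5-H5 at 1.00 Å (0.70).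

How are the two hydrogen transfers ordered from there on? O5-H5 is half changed at 21% of the stretch of the path in which the bonds change, and N7-H5 is half changed at 21% of that stretch. For the hydrogen on carbon, C9-H9 is half changed at 65% of that stretch. Concerning the sequence, the blind forecast that O5-H5 would change before C9-H9 along the path holds: along the path C9-H9 lags behind O5-H5. The forecast that the path would run in two stages does not hold: the path runs in one stage.

Where does the top of the path lie? In the calculation, the transition state lies at 62% of the stretch of the path in which the bonds change. At that point O5-H5 is further along than C9-H9 at the transition state. As to its position, the blind forecast that the transition state would be central does not hold: judged by how far the bond changes have come, the transition state is late.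

How high is the top? The path has a barrier of 49.5 kcal/mol in electronic energy above the minimum at the reactant end of the path at B3LYP-D3(BJ)/def2-SVP in the gas phase. A single-point energy on the same geometries yields a barrier of 53.2 kcal/mol in electronic energy above the minimum at the reactant end of the path at ωB97M-V/def2-TZVP//B3LYP-D3(BJ)/def2-SVP in the gas phase. On the height, the blind forecast of 45.0 kcal/mol for the barrier in electronic energy above the minimum at the reactant end of the path at B3LYP-D3(BJ)/def2-SVP in the gas phase came out 4.5 kcal/mol too low.

What remains is the product end, where the four bonds to the two moving hydrogens can be inspected once again: at 99% of the stretch of the path in which the bonds change the electronic energy at B3LYP-D3(BJ)/def2-SVP in the gas phase is 19.7 kcal/mol above the minimum at the reactant end of the path, with C6-H9 at 1.13 Å (bond order 0.85), N7-H5 at 1.02 Å (0.87), C9-H9 at 1.92 Å (0.05), O5-H5 at 1.91 Å (0.05).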